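Which groups sit at the reacting atoms in `C[S@:6](=[O:9])[S:8][CH2:5]CC#N>>C[S:6][OH:9].N#CC[CH:5]=[S:8]`? You can read them straight off the drawing. The step drawn here, read from left to right, is a syn elimination of a thiosulfinate over five centres, giving a thiocarbonyl compound and a sulfenic acid. Start at S6, a stereocentre as drawn: it carries a methyl group, a double bond to O9 and a single bond to S8. S8 is joined to C5, a methylene carbon bearing H5, a further hydrogen and a methylene group that ends in the cyano group. What changes? H5 leaves C5 and passes to O9: H5-C5 breaks and H5-O9 forms. In the same step S8-S6 breaks, C5-S8 rises to a double bond and S6-O9 drops to a single bond. At the saddle point the reacting atoms form a ring of five atoms. You end up with the sulfenic acid `CSO` and the thiocarbonyl compound `N#CCC=S`. The geometries are those optimised in the gas phase, and a solvent model enters by single-point energies on them; barriers are heights above the reactant at its lowest located minimum; barriers are told in electronic energy, at B3LYP-D3(BJ)/def2-SVP. The barrier of this step is 17.6 kcal/mol in a conductor-like polarizable continuum model of acetonitrile, 17.2 kcal/mol in the SMD (solvation model based on density) continuum model of acetonitrile, a shift of -0.4 kcal/mol with the change of model. Across the 89 steps counted in this class, the median shift of the barrier is -0.5 kcal/mol; eight of ten lie between -0.7 kcal/mol and -0.3 kcal/mol; this step belongs to those counted and lies within that span. Where a further step of this class comes in, the barrier in the SMD model of acetonitrile is estimated as the one in the conductor-like model of acetonitrile less 0.5 kcal/mol; the margin on that is 0.2 kcal/mol (so far does the span reach from its median); the margin takes up the spread of the shift: how near a continuum model comes to a real solvent is another matter. With this step's own numbers the rule reads 17.6 kcal/mol less 0.5 kcal/mol, or 17.1 kcal/mol; the calculation in the SMD model of acetonitrile gives 17.2 kcal/mol, and that leaves 0.1 kcal/mol, inside the margin; the barrier in the conductor-like model of acetonitrile, left as it is, lies 0.4 kcal/mol from the value computed in the SMD model of acetonitrile. A basis as small as def2-SVP describes oxidised sulfur poorly. On the same geometries the more reliable ωB97M-V/def2-TZVP puts this step's gas-phase barrier 10.0 kcal/mol higher than B3LYP-D3(BJ)/def2-SVP does.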